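Look at the two molecules with me, starting from what sits on the reacting carbons. The diene `Br[C:3]([CH:4]=[CH2:8])=[CH2:5]` carries a bromine on C3, one of its two inner carbons, while C4 bears only hydrogen; the ends, C5 and C8, are both plain methylene groups. Its partner `N#C/[CH:7]=[CH:6]/Cl` is an alkene with a cyano group on C7 and a chlorine on C6, placed trans across the double bond.

What has to happen to reach `N#C[C@H:7]1[CH2:5][C:3](Br)=[CH:4][CH2:8][C@@H:6]1Cl`? Two new bonds form, C8-C6 and C5-C7, and they close a six-membered carbon ring. C8-C4, C3-C5 and C6-C7 each drop to a single bond. C4-C3 rises to a double bond, and the bromine stays on it. At the saddle point the reacting atoms form a ring of six atoms, and the approach is endo. The cyano-bearing carbon ends up joined to C5, the methylene end next to the bromine-bearing C3.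

Now the question of the hour: how high is the barrier? And does that question have only one answer? You have to say what you are counting. The convention is this: barriers are counted from the separated molecules; unless something else is named they are given in electronic energy, in the gas phase, at ωB97M-V/def2-TZVP//B3LYP-D3(BJ)/def2-SVP.

On that footing the climb to the saddle point comes out as a 21.4 kcal/mol barrier in electronic energy above the separated molecules at ωB97M-V/def2-TZVP//B3LYP-D3(BJ)/def2-SVP in the gas phase. That is the bare number. What do the vibrations do to it? As the next step, going from electronic energy to electronic energy with zero-point energy at B3LYP-D3(BJ)/def2-SVP in the gas phase raises the barrier, counted from the separated molecules, by 1.6 kcal/mol. With that correction in place you read a 23.0 kcal/mol barrier in electronic energy with zero-point energy above the separated molecules at ωB97M-V/def2-TZVP//B3LYP-D3(BJ)/def2-SVP in the gas phase. And the thermal terms? Here going from electronic energy to enthalpy at B3LYP-D3(BJ)/def2-SVP in the gas phase moves the barrier, counted from the separated molecules, by 0.8 kcal/mol, which counts as about the same.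

Then comes the step you must watch: going from electronic energy to free energy (harmonic, 1 atm) at B3LYP-D3(BJ)/def2-SVP in the gas phase raises the barrier, counted from the separated molecules, by 14.6 kcal/mol. The same saddle point now stands as a 36.1 kcal/mol barrier in free energy (harmonic, 1 atm) above the separated molecules at ωB97M-V/def2-TZVP//B3LYP-D3(BJ)/def2-SVP in the gas phase.

Can the soft vibrations be handled another way? In the treatment after Grimme, the entropy of every vibration is placed between that of a harmonic oscillator and that of a free rotor, moving toward the rotor as the vibration gets softer, while zero-point energy and enthalpy are left harmonic. Treated like this, the calculation returns a 36.8 kcal/mol barrier in free energy (low modes after Grimme, 1 atm) above the separated molecules at ωB97M-V/def2-TZVP//B3LYP-D3(BJ)/def2-SVP in the gas phase.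

One choice is left, the standard state. With the Grimme treatment kept, you obtain a 34.9 kcal/mol barrier in free energy (low modes after Grimme, 1 M) above the separated molecules at ωB97M-V/def2-TZVP//B3LYP-D3(BJ)/def2-SVP in the gas phase. Back with purely harmonic modes, the computed value is a 34.2 kcal/mol barrier in free energy (harmonic, 1 M) above the separated molecules at ωB97M-V/def2-TZVP//B3LYP-D3(BJ)/def2-SVP in the gas phase.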